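I start with what is drawn. One molecule is the nitrone `C/[CH:4]=[N+:2](/C)[O-:7]`. C4 carries a methyl group and a hydrogen. N2 carries a methyl group and the positive formal charge. O7 carries no substituent and bears the negative formal charge. The other molecule is the alkyne `CO[C:5]#[CH:3]`. C5 carries the methoxy group. C3 carries a hydrogen.

The two ends of the nitrone are C4 and O7. Each must find one alkyne carbon. I see two ways. One way is `C/[CH:4]=[N+:2](/C)[O-:7].CO[C:5]#[CH:3]>>CO[C:5]1=[CH:3][O:7][N:2](C)[C@@H:4]1C`. Here C4-C5 forms and O7-C3 forms. I call this the substituted carbon at carbon path. The other way is `C/[CH:4]=[N+:2](/C)[O-:7].CO[C:5]#[CH:3]>>CO[C:5]1=[CH:3][C@H:4](C)[N:2](C)[O:7]1`. Here C4-C3 forms and O7-C5 forms. I call this the substituted carbon at oxygen path. Each product is a five-membered ring holding C3, C4, C5, N2 and O7. On both paths C4-N2 drops to a single bond and C3-C5 drops from a triple to a double bond. At the transition state of each path the reacting atoms form a ring of five atoms. What differs is which alkyne carbon meets which end. I commit to that fork.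

Here is what a forecaster expected from the structures alone. The forecaster reasoned that the methoxy group would push electron density toward C3. The forecaster thought that the nitrone would act as the acceptor. It reasoned that its empty orbital would sit most heavily on C4. The forecaster expected that C3 would pair with C4 and that O7 would bond C5. The forecaster pictured positive charge building on the alkyne carbon not yet bonded. With C3 on C4 that charge should sit on C5 next to the methoxy oxygen. With C5 on C4 it should sit on C3 with no donor help. The forecaster argued that the methoxy group and the methyl group on C4 would be pushed together on that rival path. It reasoned that the two methyl groups would stay apart on the other one. The forecaster expected that the substituted carbon at oxygen path would have the lower barrier and that the gap would be clear rather than marginal.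

Now the energies. Here the level is ωB97M-V/def2-TZVP//B3LYP-D3(BJ)/def2-SVP in the gas phase, energies are told in electronic energy and a barrier is measured from the separated molecules, save where something else is named. The blind forecast that the substituted carbon at oxygen path would have the lower barrier holds: the barrier in electronic energy above the separated molecules at ωB97M-V/def2-TZVP//B3LYP-D3(BJ)/def2-SVP in the gas phase on the substituted carbon at carbon path, 15.1 kcal/mol, is higher than that on the substituted carbon at oxygen path, 12.7 kcal/mol. As for the size of the gap, the blind forecast of 4.0 kcal/mol for the gap by which the substituted carbon at oxygen path would lie below the other, both barriers taken in electronic energy above the separated molecules at ωB97M-V/def2-TZVP//B3LYP-D3(BJ)/def2-SVP in the gas phase, came out 1.6 kcal/mol too large, which counts as a hit.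

I write the result down. In the calculation, the barrier in electronic energy above the separated molecules at ωB97M-V/def2-TZVP//B3LYP-D3(BJ)/def2-SVP in the gas phase of the substituted carbon at carbon path lies 2.4 kcal/mol above that of the substituted carbon at oxygen path. Back at my fork, the substituted carbon at oxygen path is favoured over the substituted carbon at carbon path, of the paths computed. I look at the pair once more, and the barrier in electronic energy above the separated molecules at B3LYP-D3(BJ)/def2-SVP in the gas phase on the substituted carbon at carbon path, 9.9 kcal/mol, is higher than that on the substituted carbon at oxygen path, 7.1 kcal/mol.

Next the products. In the finished rings, the reaction energy in electronic energy between the separate, relaxed molecules of the two sides at ωB97M-V/def2-TZVP//B3LYP-D3(BJ)/def2-SVP in the gas phase on the substituted carbon at oxygen path, -60.3 kcal/mol, is lower than that on the substituted carbon at carbon path, -52.8 kcal/mol.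

Now I go to the saddle points. The bond orders are of Wiberg's kind, in the IAO basis and the charges are IAO charges, at B3LYP-D3(BJ)/def2-SVP. One saddle point has lengths of 2.15 Å for C4-C5 and 2.23 Å for O7-C3 at the transition state of the substituted carbon at carbon path. The other has lengths of 2.20 Å for C4-C3 and 2.26 Å for O7-C5 at the transition state of the substituted carbon at oxygen path. How far along are the two? The transition state is early in both paths.

I turn to the oxygen that both paths share. O7 meets C3 on one path and C5 on the other. At the saddle points, the charge on O7 at the transition state of the substituted carbon at oxygen path, -0.49 e, is more negative than that at the transition state of the substituted carbon at carbon path, -0.43 e. Does the charge on O7 at the transition state go along with the barrier here?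

In this pair the lower barrier in electronic energy above the separated molecules at ωB97M-V/def2-TZVP//B3LYP-D3(BJ)/def2-SVP in the gas phase goes with the more negative charge on O7 at the transition state.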